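Two bonds have to be made in `C[C:9]1=[CH:4]C[CH:1]=[CH:3]1.C1COC([CH:7]=[O:5])O1>>C[C:9]1=[CH:3][C@@H:1]2C[C@H:4]1[C@@H:7](C1OCCO1)[O:5]2`: C4-C7 and C1-O5. C4 and C1 are the ends of the diene `C[C:9]1=[CH:4]C[CH:1]=[CH:3]1`, and C7 and O5 are the carbon and the oxygen of the aldehyde group of `[O:5]=[CH:7]C1OCCO1`, a carbon that also carries a ring with two oxygens. In the same step C4-C9 drops to a single bond, C3-C1 drops to a single bond and C7-O5 drops to a single bond, while C9-C3 rises to a double bond. The methyl group stays on C9, and the methylene carbon stays between C1 and C4. The step drawn here, read from left to right, is a hetero-Diels-Alder reaction of a diene with a heterodienophile.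

The saddle point of this step and the minima on both sides were optimised at B3LYP-D3(BJ)/def2-SVP; each other level named below is a single point on those geometries. How high is the barrier at the geometry's own level? What does each single point give for the same saddle point, and what for the reaction energy? By how much does each barrier differ from that of the geometry's own level?

Energies are given in electronic energy at B3LYP-D3(BJ)/def2-SVP in the gas phase and a barrier is counted from the separated molecules, unless something else is named. At the saddle point the reacting atoms form a ring of six atoms, and the shape of the transition state is exo. For this saddle point the calculation gives a barrier of 8.4 kcal/mol in electronic energy above the separated molecules at B3LYP-D3(BJ)/def2-SVP in the gas phase.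

A first single point returns a barrier of 10.2 kcal/mol in electronic energy above the separated molecules at M06-2X/6-31G(d)//B3LYP-D3(BJ)/def2-SVP in the gas phase. A second, which differs from it in the basis set alone, yields a barrier of 12.7 kcal/mol in electronic energy above the separated molecules at M06-2X/6-311+G(d,p)//B3LYP-D3(BJ)/def2-SVP in the gas phase. A third has the basis set of the geometry's own level with another functional, and it returns a barrier of 11.1 kcal/mol in electronic energy above the separated molecules at ωB97X-D/def2-SVP//B3LYP-D3(BJ)/def2-SVP in the gas phase. A fourth, with that functional and another basis set, yields a barrier of 13.4 kcal/mol in electronic energy above the separated molecules at ωB97X-D/6-311+G(d,p)//B3LYP-D3(BJ)/def2-SVP in the gas phase. The fifth, with that functional and a further basis set, provides a barrier of 15.4 kcal/mol in electronic energy above the separated molecules at ωB97X-D/def2-TZVP//B3LYP-D3(BJ)/def2-SVP in the gas phase.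

Now the two ends of the path: the product `CC1=C[C@@H]2C[C@H]1[C@@H](C1OCCO1)O2` set against `CC1=CCC=C1` and `O=CC1OCCO1`. The optimisation level itself assigns a -16.9 kcal/mol reaction energy in electronic energy between the separate, relaxed molecules of the two sides at B3LYP-D3(BJ)/def2-SVP in the gas phase. The first single point yields a -23.4 kcal/mol reaction energy in electronic energy between the separate, relaxed molecules of the two sides at M06-2X/6-31G(d)//B3LYP-D3(BJ)/def2-SVP in the gas phase. The second provides a -18.4 kcal/mol reaction energy in electronic energy between the separate, relaxed molecules of the two sides at M06-2X/6-311+G(d,p)//B3LYP-D3(BJ)/def2-SVP in the gas phase. The third returns a -21.7 kcal/mol reaction energy in electronic energy between the separate, relaxed molecules of the two sides at ωB97X-D/def2-SVP//B3LYP-D3(BJ)/def2-SVP in the gas phase. The fourth yields a -16.3 kcal/mol reaction energy in electronic energy between the separate, relaxed molecules of the two sides at ωB97X-D/6-311+G(d,p)//B3LYP-D3(BJ)/def2-SVP in the gas phase. The fifth provides a -14.8 kcal/mol reaction energy in electronic energy between the separate, relaxed molecules of the two sides at ωB97X-D/def2-TZVP//B3LYP-D3(BJ)/def2-SVP in the gas phase.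

There remains the distance of each barrier from the one at the geometry's own level, taken in the same order. For the first single point, set against B3LYP-D3(BJ)/def2-SVP, M06-2X/6-31G(d)//B3LYP-D3(BJ)/def2-SVP raises the barrier, counted from the separated molecules, by 1.8 kcal/mol; both barriers are in electronic energy in the gas phase. For the second, set against B3LYP-D3(BJ)/def2-SVP, M06-2X/6-311+G(d,p)//B3LYP-D3(BJ)/def2-SVP raises the barrier, counted from the separated molecules, by 4.3 kcal/mol; both barriers are in electronic energy in the gas phase. For the third, set against B3LYP-D3(BJ)/def2-SVP, ωB97X-D/def2-SVP//B3LYP-D3(BJ)/def2-SVP raises the barrier, counted from the separated molecules, by 2.7 kcal/mol; both barriers are in electronic energy in the gas phase. For the fourth, set against B3LYP-D3(BJ)/def2-SVP, ωB97X-D/6-311+G(d,p)//B3LYP-D3(BJ)/def2-SVP raises the barrier, counted from the separated molecules, by 5.0 kcal/mol; both barriers are in electronic energy in the gas phase. For the fifth, set against B3LYP-D3(BJ)/def2-SVP, ωB97X-D/def2-TZVP//B3LYP-D3(BJ)/def2-SVP raises the barrier, counted from the separated molecules, by 7.0 kcal/mol; both barriers are in electronic energy in the gas phase.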